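`[Au+:2]<-1(<-[P:1](C)(C(C)(C)C)C(C)(C)C)<-[C:7](#[C:6]1c1ccc(Cl)c(c1[NH2:4])[O:5]c1ccc(CNc2cc(Cl)ccc2)cc1)C`

Next to Au2 sit P1 and the alkyne carbons C6 and C7. The step is drawn here: `[Au+:2]<-1(<-[P:1](C)(C(C)(C)C)C(C)(C)C)<-[C:7](#[C:6]1c1ccc(Cl)c(c1[NH2:4])[O:5]c1ccc(CNc2cc(Cl)ccc2)cc1)C>>[Au:2](<-[P:1](C(C)(C)C)(C)C(C)(C)C)[C:6]1=[C:7](C)[NH2+:4]c2c1ccc(c2[O:5]c1ccc(CNc2cccc(c2)Cl)cc1)Cl`. The ligands of Au2 at the start include di-tert-butylmethylphosphine. An arrow in the drawing shows a ligand atom that lends electrons to the metal, and arrows from neighbouring carbons stand together for one side-on hold. The neural network potential OrbMol v2 supplied the energies and geometries. C6 carries a benzene ring and C7 a methyl group. On that ring, the amino nitrogen N4, with H4 among its hydrogens, occupies the carbon adjacent to the one bearing C6. The next ring carbon holds O5 and the one beyond it a chlorine. O5 links to a second benzene ring, whose para substituent leads through a methylene group and an amine nitrogen to a chlorophenyl group. What happens here is the attack of an ortho heteroatom on an aryl alkyne bound to gold. By the drawing, C7-N4 forms, and Au2-C7 breaks. The new bond builds a five-membered ring fused to the first benzene ring, and Au2 stays on C6 as a vinyl gold.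

The forecast saw the kind of step, the drawing and a short note on the start, and no number. The forecaster took the phosphine for a strongly donating, bulky trialkyl type that left gold somewhat less electrophilic than an aryl phosphine would, yet still activated the alkyne, and judged that its bulk pointed away from the ring-forming edge while perhaps encouraging gold to slip toward C6. Attack by N4 at C7 required that slide from the side-on position onto C6, and the methyl group on C7 was thought to help by stabilising positive charge there. The aniline nitrogen seemed a weak nucleophile, its lone pair partly delocalised and weakened by the ortho aryloxy group and further by the chloro substituent, and the five-membered endo closure seemed to force a poor attack angle, with the rigid arene holding N4 away from C7 and the alkyne obliged to bend, which led the forecaster to a moderate barrier. The strong new carbon-nitrogen and gold-carbon bonds were weighed against positive charge localised on a tetrahedral ammonium nitrogen that lost its conjugation with the arene, with nothing in the gas phase to stabilise it, and the step was judged moderately exothermic. The saddle point was placed fairly early to central, with gold already substantially slipped toward C6.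

Barriers count from the starting form, in gas-phase electronic energy; a small network taught on similar steps at ωB97M-V/def2-TZVPD corrected the electronic energies. The computation gives a barrier of 18.0 kcal/mol. The path began from one starting conformer. For the barrier the guess stood at 13.0 kcal/mol, 5.0 kcal/mol too low. The second minimum sits 2.5 kcal/mol below the first. The same saddle point stands at 20.5 kcal/mol for the reverse step. For the end minus the start the forecast came to -8.0 kcal/mol, 5.5 kcal/mol too low. Zero-point energy is left out of the electronic energies. OrbMol v2 aims to copy ωB97M-V/def2-TZVPD.

The geometry begins with the two bonds of the step. At the saddle point C7-N4 is 2.30 Å, at the end 1.52 Å. The guess for C7-N4 at the saddle point, 2.05 Å, ended up 0.25 Å too short. Au2-C7 passes from 2.30 Å through 2.74 Å at the saddle point to 3.06 Å. The guess for Au2-C7 at the saddle, 2.70 Å, ended up 0.04 Å too short. The remaining atoms around the metal follow along the same path. Au2-C6 is 2.31 Å at the start, 2.11 Å at the saddle and 2.07 Å at the end. The angle Au2-C6-C7 is 74° at the start, 106° at the transition state and 127° at the end. At the start C6-C7 is 1.23 Å, at the saddle point 1.26 Å, at the end 1.34 Å. At the start Au2-P1 is 2.30 Å, at the transition state 2.31 Å, at the end 2.33 Å. The angle P1-Au2-C6 goes from 176° at the transition state to 179° at the end. On the ring, N4 and O5 stand on neighbouring carbons. H4···O5 reads 2.5 Å at the transition state, against 2.3 Å at the start and 2.9 Å at the end. The whole bears a single positive charge in all, with no counterion. Only this one step of the cycle was calculated.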